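How high is the barrier of the single step drawn here, and how much energy separates its two sides? The reaction reads `C1=C([C@@H](CC(N1C)=O)c1ccc(cc1)F)C(N(C[CH:3]=[CH2:6])c1[c:4]c(-c2ccn[nH]c2=O)ccc1F)=O>>[nH]1c(=O)c(ccn1)-c1[c:4]2[C@H:3](CN(C(=O)C3[C@H](c4ccc(cc4)F)CC(=O)N(C)C=3)c2c(F)cc1)[CH2:6]`. What happens here is an attack of an aryl radical on an allyl group that makes a five-membered ring. In the reactant, C4 is the aromatic carbon that carries the unpaired electron. One of its ring neighbours bears the amide nitrogen, and the other bears a second heterocycle. The amide nitrogen also holds the allyl group, whose inner alkene carbon is C3 and whose terminal methylene carbon is C6. The fluorine sits on the aromatic carbon on the far side of the nitrogen-bearing carbon. The drawn structures ask for one new bond, C3-C4, and no bond breaks. C6-C3 becomes a single bond, and the unpaired electron appears on C6 in the product. How far apart are C3 and C4 in the transition state, and how long is C6-C3 there? The optimised saddle point has a C3-C4 distance of 2.27 Å in the transition state, beside C6-C3 of length 1.35 Å at the saddle point. For comparison, the drawn double bond shows C6-C3 at 1.33 Å at the reactant end of the path. The new ring carries C3-C4 of length 1.52 Å at the end of the path, together with C6-C3 of length 1.48 Å at the path's product end. The remaining questions concern energy. For the energies, the scale is gas-phase electronic energy, from the minimum on the reactant side. The source of energies and coordinates is OrbMol v2 (a neural network potential). What does the closure cost? The calculation gives a barrier that comes to 5.8 kcal/mol. And what separates the two sides of the step? The closure comes with a -31.3 kcal/mol reaction energy from start to end of the path. The path was traced from one starting conformer. The potential was trained to match ωB97M-V with def2-TZVPD.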